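Let us put the step on the board, `COC(=O)C[C:2]1=[CH:7][CH:5]=[CH:6][C@:4]1(C)[C:1](=O)OC>>COC(=O)C[C:2]1=[C:4](C)[C@@H:6]([C:1](=O)OC)[CH:5]=[CH:7]1`, and name the bonds that have to be made and broken. C1-C4 breaks and C1-C6 forms. C1 is the carbonyl carbon of an ester group, and in the reactant it is bonded to C4, the ring carbon that also carries a methyl group. C4 and C6 are neighbours in a five-membered ring, so the ester group travels by one ring bond. Around the ring the drawn bonds change as well: C4-C2 rises to a double bond, C5-C7 rises to a double bond, C6-C5 drops to a single bond, and C7-C2 drops to a single bond. C2 keeps its side chain, the methylene that carries the second ester group. As drawn, from left to right, this step is a [1,5]-sigmatropic shift of an acyl group around a cyclopentadiene ring.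

We locate the saddle point and the minima on both sides at B3LYP-D3(BJ)/def2-SVP, and every other level we look at is a single point on those geometries. Two questions stand on the board. How high is this saddle point above the reactant at each level? And how far do the numbers differ from those of the level of the geometries?

For the energies we write up, what follows is electronic energy at B3LYP-D3(BJ)/def2-SVP in the gas phase wherever nothing else is named, with each barrier counted from the reactant at its lowest located minimum. At the level of its geometries the step has a barrier of 28.6 kcal/mol in electronic energy above the reactant at its lowest located minimum at B3LYP-D3(BJ)/def2-SVP in the gas phase. Taking the single points in turn, we write down a barrier of 28.6 kcal/mol in electronic energy above the reactant at its lowest located minimum at B3LYP-D3(BJ)/6-31G(d)//B3LYP-D3(BJ)/def2-SVP in the gas phase. Beside it goes a barrier of 28.4 kcal/mol in electronic energy above the reactant at its lowest located minimum at M06-2X/6-31G(d)//B3LYP-D3(BJ)/def2-SVP in the gas phase.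

Now the two ends of the step. We begin again from the level of the geometries, with a 0.6 kcal/mol reaction energy in electronic energy between the separate, relaxed molecules of the two sides at B3LYP-D3(BJ)/def2-SVP in the gas phase. The first single point gives a 0.1 kcal/mol reaction energy in electronic energy between the separate, relaxed molecules of the two sides at B3LYP-D3(BJ)/6-31G(d)//B3LYP-D3(BJ)/def2-SVP in the gas phase. The second gives a 0.9 kcal/mol reaction energy in electronic energy between the separate, relaxed molecules of the two sides at M06-2X/6-31G(d)//B3LYP-D3(BJ)/def2-SVP in the gas phase.

Now we set each single point against the level of the geometries, in the same order. For the first of them, going from B3LYP-D3(BJ)/def2-SVP to B3LYP-D3(BJ)/6-31G(d)//B3LYP-D3(BJ)/def2-SVP, in electronic energy in the gas phase, moves the barrier, counted from the reactant at its lowest located minimum, by 0.1 kcal/mol, which counts as about the same. For the second, going from B3LYP-D3(BJ)/def2-SVP to M06-2X/6-31G(d)//B3LYP-D3(BJ)/def2-SVP, in electronic energy in the gas phase, moves the barrier, counted from the reactant at its lowest located minimum, by 0.2 kcal/mol, which counts as about the same.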